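Which groups sit on the reacting atoms in `C1C[C:3](=[O+:7][O-:5])C1.CCC(CC)[SH:8]>>CCC(CC)[S:8][C:3]1([O:7][OH:5])CCC1`? C3 belongs to a four-membered carbon ring, with a ring methylene group on each side, and its third partner is O7. S8 carries H8 and a carbon that bears two ethyl groups. O5 has O7 as its sole partner.

The step drawn here, read from left to right, is an addition of the S-H bond of a single thiol molecule across a carbonyl oxide, computed in the gas phase.

What is each molecule? On the left stand two. One is the carbonyl oxide, in which C3 and O7 share a double bond, O7 has a positive formal charge and O5 a negative one. The other is the thiol. On the right stands one neutral molecule, which holds the atoms of both.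

Which bonds are new, and which are gone? C3-S8 and O5-H8 are new on the product side, and S8-H8 is gone: H8 passes from S8 to O5. C3-O7 drops to a single bond.

What sits at the reacting atoms on the right? C3 has four single bonds, to its two ring neighbours, O7 and S8. S8 links C3 to the carbon with the ethyl groups. O5 stands between O7 and H8, and the formal charges are gone.

One set of geometries, optimised at B3LYP-D3(BJ)/def2-SVP, serves both levels; a reaction energy is the difference between the separate, relaxed molecules of the two sides; the comparison is of electronic energies in the gas phase.

At B3LYP-D3(BJ)/def2-SVP this step's reaction energy is -48.1 kcal/mol; at B3LYP-D3(BJ)/def2-TZVP it is -42.5 kcal/mol: a shift of +5.6 kcal/mol.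

Within the class, over 92 counted steps, the median shift is +6.0 kcal/mol, with eight of ten between +5.2 kcal/mol and +7.4 kcal/mol; among those counted, this step lies inside that span.

Given a further step of the class, the class's rule gives that step's reaction energy at B3LYP-D3(BJ)/def2-TZVP as the one at B3LYP-D3(BJ)/def2-SVP plus 6.0 kcal/mol; 1.4 kcal/mol is the margin (how far that span reaches from its median); what the margin covers is the shift's spread among the counted steps, not the error of either level.

For this step the rule yields -48.1 kcal/mol plus 6.0 kcal/mol, that is -42.1 kcal/mol; the value computed at B3LYP-D3(BJ)/def2-TZVP is -42.5 kcal/mol; the two values lie 0.4 kcal/mol apart, inside the margin; taken over unchanged, the value at B3LYP-D3(BJ)/def2-SVP would lie 5.6 kcal/mol from the one at B3LYP-D3(BJ)/def2-TZVP.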